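`CC(=O)[C:4](C)=[N+:5]=[N-:3].FC(F)(F)[C:8]#[N:7]`

Five atoms, C4, N5, N3, N7 and C8, make up the ring in which the bonds change in `CC(=O)[C:4](C)=[N+:5]=[N-:3].FC(F)(F)[C:8]#[N:7]>>CC(=O)[C@@:4]1(C)[N:5]=[N:3][N:7]=[C:8]1C(F)(F)F`. C4, N5 and N3 belong to one reactant, and N7 and C8 belong to the other. As drawn, from left to right, this step is a 1,3-dipolar cycloaddition of a diazo compound to a cyano group. C4 carries a methyl group and a carbonyl group, and C8 carries the trifluoromethyl group. The new bonds are C4-C8 and N3-N7, C4-N5 drops to a single bond, and N7-C8 drops from a triple to a double bond. The product as drawn holds a ring of two carbons and three nitrogens.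

One saddle point separates these structures, and its barrier can be quoted as several numbers. How high is that barrier? How far does the number move as the kind of energy changes, and how far with another level of theory or another medium?

A starting convention comes first: unless the sentence names something else, read every energy as electronic energy at ωB97M-V/def2-TZVP on geometries from B3LYP-D3(BJ)/def2-SVP in the gas phase and every barrier as measured from the separated molecules. On that footing the calculation assigns the step a 16.0 kcal/mol barrier in electronic energy above the separated molecules at ωB97M-V/def2-TZVP//B3LYP-D3(BJ)/def2-SVP in the gas phase.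

The kinds of energy now come in turn. With zero-point energy included, the step has a 17.0 kcal/mol barrier in electronic energy with zero-point energy above the separated molecules at ωB97M-V/def2-TZVP//B3LYP-D3(BJ)/def2-SVP in the gas phase. Enthalpy brings a 16.4 kcal/mol barrier in enthalpy above the separated molecules at ωB97M-V/def2-TZVP//B3LYP-D3(BJ)/def2-SVP in the gas phase. Turning to free energy, the same saddle point has a 29.8 kcal/mol barrier in free energy (harmonic, 1 atm) above the separated molecules at ωB97M-V/def2-TZVP//B3LYP-D3(BJ)/def2-SVP in the gas phase.

The treatment of low modes after Grimme gives each vibration an entropy between that of a harmonic oscillator and that of a free rotor, closer to the rotor the softer the vibration, while zero-point energy and enthalpy stay harmonic. That treatment yields a 30.4 kcal/mol barrier in free energy (low modes after Grimme, 1 atm) above the separated molecules at ωB97M-V/def2-TZVP//B3LYP-D3(BJ)/def2-SVP in the gas phase.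

The standard state is the remaining choice of this kind. Its change yields a 27.9 kcal/mol barrier in free energy (harmonic, 1 M) above the separated molecules at ωB97M-V/def2-TZVP//B3LYP-D3(BJ)/def2-SVP in the gas phase. With the low modes treated as above, the step shows a 28.5 kcal/mol barrier in free energy (low modes after Grimme, 1 M) above the separated molecules at ωB97M-V/def2-TZVP//B3LYP-D3(BJ)/def2-SVP in the gas phase.

Next the geometries stay fixed and the method of the energy changes. Across the methods, one set of structures, the saddle point and the minima on both sides as optimised at B3LYP-D3(BJ)/def2-SVP, gives a barrier in electronic energy above the separated molecules in the gas phase of 12.5 kcal/mol at B3LYP-D3(BJ)/def2-SVP, 11.6 kcal/mol at B3LYP-D3(BJ)/6-31G(d), 18.4 kcal/mol at M06-2X/def2-TZVP, 11.5 kcal/mol at PBE0-D3(BJ)/def2-SVP and 16.0 kcal/mol at ωB97M-V/def2-TZVP. Two of these can be set against the level of the geometry itself. With B3LYP-D3(BJ)/def2-SVP as the reference, B3LYP-D3(BJ)/6-31G(d)//B3LYP-D3(BJ)/def2-SVP moves the barrier, counted from the separated molecules, by no more than 0.9 kcal/mol, in electronic energy in the gas phase: the two values count as about the same. In the second case, with B3LYP-D3(BJ)/def2-SVP as the reference, M06-2X/def2-TZVP//B3LYP-D3(BJ)/def2-SVP gives a barrier, counted from the separated molecules, that is 5.9 kcal/mol higher, in electronic energy in the gas phase.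

The medium comes last, with two continuum models for each of two solvents. Going from the gas phase to a conductor-like polarizable continuum model of toluene at B3LYP-D3(BJ)/def2-SVP, in electronic energy, moves the barrier, counted from the separated molecules, by 0.2 kcal/mol: the two values count as about the same. Likewise, going from the gas phase to the SMD (solvation model based on density) continuum model of toluene at B3LYP-D3(BJ)/def2-SVP, in electronic energy, moves the barrier, counted from the separated molecules, by 0.3 kcal/mol: the two values count as about the same. For the other solvent, going from the gas phase to a conductor-like polarizable continuum model of acetonitrile at B3LYP-D3(BJ)/def2-SVP, in electronic energy, moves the barrier, counted from the separated molecules, by 0.4 kcal/mol: the two values count as about the same. With its second model, going from the gas phase to the SMD (solvation model based on density) continuum model of acetonitrile at B3LYP-D3(BJ)/def2-SVP, in electronic energy, lowers the barrier, counted from the separated molecules, by 1.5 kcal/mol.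

The path leads on to the ring as drawn. The step has a reaction energy that comes to -5.3 kcal/mol in electronic energy between the minima at the two ends of the path at B3LYP-D3(BJ)/def2-SVP in the gas phase. It also has a reaction energy that comes to -10.7 kcal/mol in electronic energy between the minima at the two ends of the path at ωB97M-V/def2-TZVP//B3LYP-D3(BJ)/def2-SVP in the gas phase.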